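Student: What happens along this step, which bonds change, and how high is its barrier: `F[C:3]F.O=C1OCC[C:2]1=[CH2:7]>>O=C1OCC[C@:2]12[C:3](F)(F)[CH2:7]2`?

Tutor: Let us begin with the frontier orbitals of the two molecules, and for that they need names: partner A is `F[C:3]F`, which bears C3, and partner B is `[CH2:7]=[C:2]1CCOC1=O`, which bears C2 and C7. Partner A has the HOMO of partner A at -8.2 eV at B3LYP-D3(BJ)/def2-SVP, along with the LUMO of partner A at -2.4 eV at B3LYP-D3(BJ)/def2-SVP. Partner B has the HOMO of partner B at -7.5 eV at B3LYP-D3(BJ)/def2-SVP, along with the LUMO of partner B at -1.5 eV at B3LYP-D3(BJ)/def2-SVP. Now pair each filled orbital with the empty orbital of the other molecule and ask which pairing lies closer. The gap from the HOMO of partner B to the LUMO of partner A at B3LYP-D3(BJ)/def2-SVP, 5.1 eV, is smaller than the gap from the HOMO of partner A to the LUMO of partner B at B3LYP-D3(BJ)/def2-SVP, 6.7 eV.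

With that in hand, look at the drawing. The step drawn here, read from left to right, is an addition of a singlet carbene to an alkene (cyclopropanation).

Partner A is a single carbon, C3, carrying two fluorines. Partner B is a five-membered ring ester. Its ring carbon C2 stands next to the carbonyl carbon and is joined by a double bond to C7, a methylene end with two hydrogens. The two ends of that double bond therefore carry different groups. The product holds a three-membered ring that shares one atom with the five-membered ring. C3 is bonded to both alkene carbons there, so two bonds form, C3-C7 and C3-C2, and C7-C2 drops to a single bond.

Two questions are open now. How long are the new bonds at the transition state, and does each end of the alkene stand at the same point? The optimised saddle point has 2.06 Å for C3-C7 and 2.62 Å for C3-C2 at the transition state. For comparison, the finished ring has a C3-C7 distance of 1.47 Å at the product end of the path and a C3-C2 distance of 1.50 Å.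

Distances alone leave the progress of each bond open, so we need bond orders. Here, by bond order is meant the Wiberg bond order in the IAO basis, by charge the IAO charge, at B3LYP-D3(BJ)/def2-SVP. The saddle point carries C3-C7 with a bond order of 0.38 at the transition state and C3-C2 with a bond order of 0.26, with C7-C2 with a bond order of 1.52. In terms of progress, C3-C7 stands at 37% of its change in bond order, and C3-C2 stands at 26% of its change in bond order. The two forming bonds have made 31% of their change in bond order on average, and this is an early transition state. Along the path the bonds change in one stage.

Which partner gives electrons on the way there? Partner B has given up 0.06 e of charge at the transition state, and partner A has taken up 0.06 e of charge at the transition state.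

Next come the energies, and a word on how they are counted: unless something else is named, barriers are counted from the complex of the two partners and given in electronic energy, in the gas phase, at M06-2X/def2-TZVP//B3LYP-D3(BJ)/def2-SVP. What does it cost to bend each partner into its shape at the saddle point? The electronic distortion energy of partner B at B3LYP-D3(BJ)/def2-SVP in the gas phase, 3.3 kcal/mol, is larger than that of partner A, 0.5 kcal/mol. Opposite these costs stands an electronic interaction energy of -5.1 kcal/mol between the two distorted partners at the transition state at B3LYP-D3(BJ)/def2-SVP in the gas phase.

So how high is the climb? The calculation gives a barrier of 6.6 kcal/mol above the complex of the two partners, in electronic energy at M06-2X/def2-TZVP//B3LYP-D3(BJ)/def2-SVP in the gas phase.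

And where does the step end? It ends at a reaction energy of -51.0 kcal/mol between the minima at the two ends of the path, in electronic energy at M06-2X/def2-TZVP//B3LYP-D3(BJ)/def2-SVP in the gas phase.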